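The question asks which bonds change in the step `CC[C:9]#[N+:8][CH2-:5].C[C:1]1=[CH:4]C1>>CC[C:9]1=[N:8][CH2:5][C@@:1]2(C)C[C@@H:4]12` and how high its barrier is.

Begin with the groups on the reacting atoms. In `CC[C:9]#[N+:8][CH2-:5]` the ethyl group sits on C9, C9 is triply bonded to N8, and N8 is singly bonded to C5, a methylene end with two hydrogens. The formal charges are drawn as plus on N8 and minus on C5, so the three atoms form a chain with a carbon at each end and nitrogen in the middle. In `C[C:1]1=[CH:4]C1` the double bond C1-C4 lies inside a three-membered ring. The methyl group sits on C1, one hydrogen sits on C4, and the third ring atom is a methylene group bonded to both of them.

Each partner therefore offers two carbons, and the next question is which carbon meets which. The product `CC[C:9]1=[N:8][CH2:5][C@@:1]2(C)C[C@@H:4]12` settles it. There the ethyl-bearing C9 is bonded to C4, the ring carbon with the hydrogen, and the methylene C5 is bonded to C1, the ring carbon with the methyl group.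

C9-C4 forms and C5-C1 forms, so two bonds form and none breaks. C1-C4 drops to a single bond and remains in the three-membered ring. The atoms C9, N8, C5, C1 and C4 now make up a five-membered ring, which shares C1-C4 with the three-membered ring. Inside this ring the link between C9 and N8 is drawn as a double bond, in place of the triple bond of the starting chain, and N8 and C5 stay joined by a single bond as drawn. The formal charges of the chain are gone: the product is drawn neutral. C1 has four carbon neighbours: the methyl carbon, C5, C4 and the ring methylene. C4 keeps its hydrogen, and C5 keeps its two.

No structure was relaxed in a solvent: each number there rests on single points at the gas-phase geometries and is set against the gas phase; energies are electronic, at B3LYP-D3(BJ)/def2-SVP, the barrier counted from the complex of the two partners; 0.5 kcal/mol or less counts as about the same. For this step the calculation arrives at a barrier of 5.7 kcal/mol in the gas phase. Acetonitrile raises the barrier by 0.8 kcal/mol in the conductor-like model and raises it by 0.8 kcal/mol in SMD. Toluene raises the barrier by 0.4 kcal/mol in the conductor-like model and raises it by 0.5 kcal/mol in SMD: both count as about the same as in the gas phase. Between the two solvents in the conductor-like model the barrier differs by 0.4 kcal/mol, which counts as about the same. The charges are IAO charges. The labelled atoms are C9, N8 and C5 of the chain in `[CH2-:5][N+:8]#[C:9]CC` and C1 and C4 of the ring double bond in `C[C:1]1=[CH:4]C1`; at them C9-C4 forms, C5-C1 forms, and C1-C4 drops to a single bond. Signs aside, the labelled atoms bear about as much charge at the transition state as at the reactant end of the path. In every 100 steps computed alike whose labelled atoms bear about as much charge, signs aside, at the transition state, acetonitrile in the conductor-like model lowers the barrier in 51, raises it in 16 and leaves it about the same in 33: this step belongs to the 16 with the higher barrier; in SMD acetonitrile raises this step's barrier.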